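Two six-membered rings are drawn, `C[C:5]1=[C:7](C=O)[CH2:6][C:2](=O)[O:1][CH2:9]1` for the formyl member and `C[C:5]1=[C:7](F)[CH2:6][C:2](=O)[O:1][CH2:9]1` for the fluoro member, and they differ in one group. C7 carries the formyl group in the one and a fluorine in the other. A double bond joins C7 to C5, which bears a methyl group. C7 is also bonded to the ring methylene C6, and C6 is bonded to the carbonyl carbon C2. From C2 the ring runs through O1 to the methylene C9, which closes it at C5.

Which bonds change? The formyl member reacts as `C[C:5]1=[C:7](C=O)[CH2:6][C:2](=O)[O:1][CH2:9]1>>C[C:5]([C:7](C=O)=[CH2:6])=[CH2:9].O=[C:2]=[O:1]`. In both members C6-C2 and C9-O1 break, and carbon dioxide leaves. C6-C7, C5-C9 and O1-C2 rise to double bonds, while C7-C5 drops to a single bond. The varied group therefore stands on C7, an atom that breaks no bond of its own, next to C6, the atom that parts from C2.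

What should this change do to the barrier? From the structures, the forecaster reasoned that a formyl group at the centre of the forming diene should spread the growing electron density further. It thought that fluorine would offer no such help and no special driving force. It argued that only the extension of a conjugation partly present in the reactant should count. The forecaster expected the formyl member to have the lower barrier, by a gap that would be real but not large.

Unless something else is named, an energy here is an electronic energy at ωB97M-V/def2-TZVP on geometries from B3LYP-D3(BJ)/def2-SVP in the gas phase, and a barrier is counted from the reactant at its lowest located minimum. The blind forecast that the formyl member would have the lower barrier does not hold: the barrier in electronic energy above the reactant at its lowest located minimum at ωB97M-V/def2-TZVP//B3LYP-D3(BJ)/def2-SVP in the gas phase for the formyl member, 51.0 kcal/mol, is higher than that for the fluoro member, 43.4 kcal/mol. On the size of the gap, the blind forecast of 2.0 kcal/mol for the gap by which the formyl member would lie below the other, both barriers taken in electronic energy above the reactant at its lowest located minimum at ωB97M-V/def2-TZVP//B3LYP-D3(BJ)/def2-SVP in the gas phase, came out 9.6 kcal/mol too large. In the calculation, the barrier in electronic energy above the reactant at its lowest located minimum at ωB97M-V/def2-TZVP//B3LYP-D3(BJ)/def2-SVP in the gas phase of the formyl member lies 7.6 kcal/mol above that of the fluoro member. The calculation adds that the barrier in electronic energy above the reactant at its lowest located minimum at B3LYP-D3(BJ)/def2-SVP in the gas phase for the formyl member, 44.8 kcal/mol, is higher than that for the fluoro member, 38.5 kcal/mol.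

What happens to the two breaking bonds? Charges are IAO charges and bond orders are Wiberg bond orders in the IAO basis, at B3LYP-D3(BJ)/def2-SVP. C6-C2 stands beside the varied group, and C9-O1 lies across the ring. At the transition state of the formyl member, C9-O1 is further along than C6-C2, and at the transition state of the fluoro member, C9-O1 is further along than C6-C2. The optimised structures also show that the two members are about the same in the mean share of their change in bond order that the two breaking bonds have made, the charge on C9 and the charge on C2, all at the transition state. Along the path, the transition state is central in both members.

How evenly do the bonds change? The synchronicity at the transition state of the formyl member, 0.70, is larger than that at the transition state of the fluoro member, 0.64.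

Where does each step end? The reaction energy in electronic energy between the separate, relaxed molecules of the two sides at ωB97M-V/def2-TZVP//B3LYP-D3(BJ)/def2-SVP in the gas phase for the fluoro member, 0.7 kcal/mol, is lower than that for the formyl member, 3.8 kcal/mol.

What charge sits on O1, the atom parting from C9? The charge on O1 at the transition state of the fluoro member, -0.44 e, is more negative than that at the transition state of the formyl member, -0.41 e.

And on C6, beside the varied group? The charge on C6 at the transition state of the formyl member, -0.30 e, is more positive than that at the transition state of the fluoro member, -0.35 e.

Does the charge on C6 at the transition state go along with the barrier here?

In this pair the lower barrier in electronic energy above the reactant at its lowest located minimum at ωB97M-V/def2-TZVP//B3LYP-D3(BJ)/def2-SVP in the gas phase goes with the more negative charge on C6 at the transition state.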